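In `C1CCC([C@@H:4]([C:6]#[CH:1])[O:7][CH:8]=[CH2:3])C1>>C1CCC([CH:4]=[C:6]=[CH:1][CH2:3][CH:8]=[O:7])C1` the bond to be made is C3-C1 and the bond to be broken is O7-C4. As drawn, from left to right, this step is a propargyl Claisen-type [3,3]-sigmatropic rearrangement to an allene.

The reactant `[CH:1]#[C:6][C@@H:4]([O:7][CH:8]=[CH2:3])C1CCCC1` is a secondary propargylic vinyl ether. Its stereocentre, C4, bears one hydrogen, a cyclopentyl ring of five carbons, the ethynyl group and the oxygen O7. Within the ethynyl group, C6 is the internal carbon, bonded to C4, and C1 is the terminal carbon, which carries one hydrogen. O7 links C4 to the vinyl group, where C8 bears one hydrogen and is doubly bonded to the methylene end C3. The reacting atoms make up a chain, C1, C6, C4, O7, C8, C3, and C3-C1 forms between its two ends while O7-C4 breaks at its middle. At the saddle point these reacting atoms form a ring of six atoms.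

Four other bonds change order. C8-O7 rises to a double bond and C3-C8 drops to a single bond. C4-C6 rises to a double bond, and C6-C1, a triple bond in the reactant, is a double bond in the product. The product `[O:7]=[CH:8][CH2:3][CH:1]=[C:6]=[CH:4]C1CCCC1` is new in two places: an aldehyde group at C8, joined through the methylene C3 to C1, and an allene, C4, C6, C1, whose end C4 bears the cyclopentyl ring and one hydrogen and whose end C1 bears C3 and one hydrogen. The reactant is drawn with a defined configuration at C4; the product is drawn with no stereo mark.

The geometries come from B3LYP-D3(BJ)/def2-SVP; the barriers, electronic energies in the gas phase, count from the reactant at its lowest located minimum. The barrier of this step: 27.2 kcal/mol at B3LYP-D3(BJ)/def2-SVP; 31.7 kcal/mol at ωB97M-V/def2-TZVP; the move, +4.5 kcal/mol. Of its class 112 steps are computed alike: for them that move has a median of +4.7 kcal/mol, and eight of ten lie between +4.0 kcal/mol and +6.5 kcal/mol: this step lies inside that span. In eight of ten or more of these steps the class's median, added to the barrier at B3LYP-D3(BJ)/def2-SVP, gave the barrier at ωB97M-V/def2-TZVP to within 1.8 kcal/mol: on a next step of the class computed alike allow for that much. Tried on this step: 31.9 kcal/mol expected, 31.7 kcal/mol found at ωB97M-V/def2-TZVP: off by 0.2 kcal/mol, inside the allowance.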